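Let me start where the forecaster started. The forecaster pictured a methyl group that would hop from one nitrogen to another with nothing to help it. The forecaster reasoned that no base, no relay and no solvent would be there to ease the shift.

I read the structures myself before going on. The reactant is `[H]/N=[C:5](/[NH:2][CH3:7])[N:6](C)O`. C5 is the central carbon. It carries N2, which bears the methyl carbon C7, and it carries N6, which bears a methyl group and a hydroxyl group. The products are `C[N:6](O)[CH3:7]` and `N=[C:5]=[NH:2]`. I commit to the bookkeeping. C7-N6 forms. C7-N2 breaks. N6-C5 breaks. The reacting atoms C7, N2, C5 and N6 close a ring of four atoms at the saddle point.

Back to the forecast. The forecaster argued that a saturated carbon passed between two heteroatoms in such an array would be costly to move. It reasoned that the nitrogen lone pairs would give the migrating carbon only limited support, and that the hydroxyl oxygen would leave N6 a poorer partner for the incoming methyl group. The forecaster thought the new cumulated double bond would pay back some of the cost. From all this the forecaster inferred its value for the barrier.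

On geometry the forecaster pictured the methyl carbon roughly midway between the two nitrogens. It expected the bond from C7 to N2 to be strongly stretched. It reasoned that the bond from N6 to C5 should loosen substantially before the cumulated product could form, and that it would still be short of full cleavage. The forecaster judged the bond changes to be evenly spread, so it expected a central transition state.

Now the calculation, one item at a time. I take the breaking methyl bond as my starting question. The optimised reactant has C7-N2 measuring 1.46 Å at the reactant end of the path. At the saddle point I find C7-N2 measuring 2.17 Å at the transition state. The forecast of 2.05 Å for C7-N2 was 0.12 Å too short, which counts as a hit.

Next, the partner bond on the same carbon. The computed structure shows C7-N6 measuring 2.07 Å. Side by side, C7-N6 at the transition state, 2.07 Å, is shorter than C7-N2, 2.17 Å.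

Now the bond to the central carbon. It starts as N6-C5 measuring 1.42 Å at the reactant end of the path. The saddle point has N6-C5 measuring 1.49 Å at the transition state. On this distance, the forecast of 1.85 Å for N6-C5 was 0.36 Å too long.

Lengths are one measure. I want bond orders too. A convention is needed: bond orders are Wiberg bond orders in the IAO basis and charges are IAO charges, at B3LYP-D3(BJ)/def2-SVP. For the methyl carbon the analysis yields C7-N2 with a bond order of 0.39 at the transition state and C7-N6 with a bond order of 0.43. For the central carbon it yields N6-C5 with a bond order of 0.85 and N2-C5 with a bond order of 1.42.

How far has each bond come? C7-N2 has made 61% of its change in bond order. C7-N6 has made 42% of its change in bond order. N6-C5 has made 17% of its change in bond order. The bond changes are thus less evenly spread than the forecaster expected. As for the sequence, along the path C7-N2 changes before N6-C5, and along the path C7-N6 changes before N6-C5. The path has a single stage. On average the three forming and breaking bonds stand at 40% of their change in bond order at the transition state. Where the saddle point sits is then settled: the blind forecast that the transition state would be central does not hold: this is an early transition state.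

I check the charges on the two nitrogens. N2 goes from a charge of -0.37 e on N2 at the reactant end of the path to a charge of -0.54 e on N2 at the transition state. N6 goes from a charge of -0.09 e on N6 at the reactant end of the path to a charge of 0.05 e on N6 at the transition state.

Only the energies remain. The convention comes in here: energies are given in electronic energy at ωB97M-V/def2-TZVP//B3LYP-D3(BJ)/def2-SVP in the gas phase, unless something else is named, and a barrier is counted from the minimum at the reactant end of the path. The two ends of the path are linked by a reaction energy in electronic energy between the minima at the two ends of the path at ωB97M-V/def2-TZVP//B3LYP-D3(BJ)/def2-SVP in the gas phase that comes to 13.1 kcal/mol. The climb to the four-membered saddle point comes out as an 85.6 kcal/mol barrier in electronic energy above the minimum at the reactant end of the path at ωB97M-V/def2-TZVP//B3LYP-D3(BJ)/def2-SVP in the gas phase. The blind forecast of 62.0 kcal/mol for the barrier in electronic energy above the minimum at the reactant end of the path at ωB97M-V/def2-TZVP//B3LYP-D3(BJ)/def2-SVP in the gas phase was 23.6 kcal/mol too low.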